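Start from the drawings and trust them alone. The first reaction is `C/[CH:10]=[C:8](\[NH2:6])[C:7]1(O)OO1>>C[CH:10]([C-:8]=[NH2+:6])[C:7]1(O)OO1`, and the second reaction is `NC1=C[CH:5]=[N:9]C1O>>NC1=C[C-:5]=[NH+:9]C1O`.

Begin with what goes into the first reaction, atom by atom. Its reactant has a methyl group on C10, and C10 carries one hydrogen and is double-bonded to C8. C8 bears the amino group with N6, and its remaining bond runs to C7. C7 is a ring atom: with two oxygen atoms it closes a ring of three atoms, and it bears a hydroxyl group as well. Check the atoms on each side of the arrow: the same heavy atoms and the same hydrogens stand on both, rearranged.

What actually moves in the first reaction? Follow C7 across the arrow: on the left it is bonded to C8, on the right to C10. C7-C10 forms and C7-C8 breaks, one bond of each kind, and the ring with its hydroxyl group has shifted to the neighbouring carbon. Then comes the bookkeeping at the atoms left behind: C8-C10 drops to a single bond, and C8-N6 rises to a double bond. C8 ends with a formal negative charge and N6 with a formal positive one, a pair of charges absent from the reactant. C10 ends with four single bonds, to the methyl group, to its hydrogen, to C7 and to C8. Every hydrogen stays on the atom that held it, on the methyl group, on C10, on N6 and on the hydroxyl oxygen. In the transition state C7, C8 and C10 form a ring of three atoms, and C8-N6 lies outside it.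

The level is ωB97M-V/def2-TZVP on geometries from B3LYP-D3(BJ)/def2-SVP in the gas phase throughout; each barrier is counted from the minimum at the reactant end of the path. Zero-point and thermal terms come from a frequency calculation at B3LYP-D3(BJ)/def2-SVP, at 298.15 K. From electronic energy to free energy, the first reaction's barrier in kcal/mol reads 73.6 (electronic energy), 71.7 (zero-point energy added), 71.4 (enthalpy), 72.7 (free energy, harmonic, 1 atm), 72.1 (free energy, low modes after Grimme, 1 M).

The second drawing opens on a ring of five atoms, four carbons and N9. Walk round it: the carbon with the amino group is double-bonded to a ring carbon with one hydrogen, that carbon is bonded to C5, C5 is double-bonded to N9, and N9 closes the ring through a carbon that holds a hydroxyl group and a hydrogen. A tally of the atoms on both sides of the arrow again comes out even.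

What moves in the second reaction? H5 stands on C5 in the reactant and on N9 in the product. N9-H5 forms and C5-H5 breaks, one bond of each kind. The heavy atoms keep their places in the drawing: every ring bond stands on both sides, and C5-N9 is drawn double on both. C5 ends with a formal negative charge and N9 with a formal positive one. The amino group and the hydroxyl group stand unchanged. In the transition state C5, N9 and H5 form a ring of three atoms.

For the second reaction, in kcal/mol: 74.9 in electronic energy, 71.3 with zero-point energy, 71.3 as an enthalpy, 71.4 as a free energy (harmonic, 1 atm), 71.4 as a free energy (low modes after Grimme, 1 M). Moving the standard state from 1 atm to 1 M leaves both free-energy barriers as they are: in each reaction one species goes in and one saddle point comes out. What is left of the last step once the standard state is set aside, -0.6 in the first reaction and 0.0 kcal/mol in the second, is the low modes' treatment after Grimme.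

Back to the two drawings, one beside the other. In each product a carbon with a formal negative charge stands double-bonded to a nitrogen with a formal positive charge. Each reactant holds an amino group and a hydroxyl group, and each ring drawn in a reactant stands intact in its product. In the first reaction the atom that moves is C7, and it moves between two neighbours, C8 and C10. In the second reaction the atom that moves is H5, and it moves between two neighbours, C5 and N9. At each saddle point the moving atom and its two neighbours make up the ring of three atoms. The charged nitrogen of the first reaction is the amino nitrogen N6. The charged nitrogen of the second reaction is the ring nitrogen N9. Read off the drawings and their labels, one or more of the bonds that form or break in the second reaction end at a hydrogen atom, in the first reaction none does; both start from one molecule and end as one; the two are paired because their electronic barriers lie within 5.0 kcal/mol, their heavy atoms within three, they share no molecule and are not of one class. The second reaction's barrier is the higher by 1.3 kcal/mol in electronic energy; in free energy (low modes after Grimme, 1 M) no more than 1.0 kcal/mol lies between the two. Zero-point energy changes the first reaction's barrier less the second's by +1.7, the step to enthalpy by -0.3, the step to free energy by +1.2 and the last step by -0.6 kcal/mol: +2.0 kcal/mol in all, from -1.3 kcal/mol in electronic energy to +0.7 kcal/mol in free energy (low modes after Grimme, 1 M); a plus raises the first reaction's barrier against the second's. The largest of the four parts is that of zero-point energy; in 74 of every 100 pairs of this kind (a hydrogen at the changing bonds in one reaction alone; both from one molecule to one) chosen as this one is, computed alike, in which one step leads at all, the same step leads; the parts of zero-point energy and of the last step have opposite signs. Zero-point energy shifts the second reaction's barrier by -3.6 and the first reaction's by -1.9 kcal/mol; the lower of the two steps is the second reaction's.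

Look again at the ring of the second drawing: C5-H5, the bond that breaks in the second reaction, joins H5 to the ring carbon C5, the neighbour of N9. Before anything changes the first reaction has seven bonds to hydrogen as drawn, the second six. Above 2,500 cm-1 the first reaction has seven modes in the reactant and seven at the saddle point, the second six and five; in both the first count equals the number of bonds to hydrogen atoms; C5-H5, the one bond to hydrogen that breaks in the second reaction, stands beside one such mode that is missing at its saddle point; the first reaction has no bond to hydrogen that breaks and keeps every such mode. The first reaction's zero-point step has -0.2 from the modes above 2,500 cm-1 and -1.7 kcal/mol from all other modes together, the second's -4.4 and +0.8 kcal/mol: the part of the modes above 2,500 cm-1 is the lower in the second reaction. The zero-point step is the lower where a hydrogen is among the atoms whose bonds form or break, as in 79 of 100 pairs of this kind; here every pair of the kind is counted, whichever step leads, and only the two zero-point steps are compared. The modes above 2,500 cm-1 are the stretches of the bonds to hydrogen; in the second reaction the hydrogen whose bond breaks has no such stretch at the saddle point, and that stretch's zero-point energy comes off the barrier; the modes above 2,500 cm-1 put 4.2 kcal/mol between the two zero-point steps, and all other modes together close 2.5 kcal/mol of that gap again.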